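Question: trace the ring closure of `[CH2:4]=[C:8](O)/[C:6](C)=[N:9]\C` to `CC1=C(O)CN1C` along its path and say where the transition state lies, how high the barrier is, and how far the new bond has come at chosen points.

The ring in which the bonds change has four atoms: C4, C8, C6 and N9. With labels the reaction is `C/[N:9]=[C:6](/C)[C:8](O)=[CH2:4]>>C[N:9]1[CH2:4][C:8](O)=[C:6]1C`. In the reactant these four atoms make an open chain. C4 is a terminal methylene carbon, joined by a double bond to C8, which bears the hydroxyl group. C8 is joined by a single bond to C6, which bears a methyl group. C6 is joined by a double bond to N9, which bears a methyl group of its own. The two ends of the chain, C4 and N9, have no bond to each other.

In the product the chain is closed. C4-N9 forms and makes the four-membered ring. C8-C4 drops to a single bond. C8-C6 rises to a double bond. C6-N9 drops to a single bond. The hydroxyl group and both methyl groups stay on the atoms that bore them, so the whole event is one new single bond and a shift of two double bonds into one.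

Three things are open. Does the path run through one stage or through several? Where on the path does the transition state lie? How high is the barrier?

On the course of the path, the calculation finds that the path has a single stage. Two conventions are needed now. For the bonds, bond orders are Wiberg bond orders in the IAO basis. For the energies, unless something else is named, an energy here is an electronic energy at B3LYP-D3(BJ)/def2-SVP in the gas phase, and a barrier is counted from the minimum at the reactant end of the path.

The thing to look at on the reactant side is the gap between C4 and N9, the two chain ends that must meet. The calculation gives that at 24% of the stretch of the path in which the bonds change the electronic energy at B3LYP-D3(BJ)/def2-SVP in the gas phase is 39.0 kcal/mol above the minimum at the reactant end of the path, with C4-N9 at 2.45 Å (bond order 0.17).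

Where does the new bond reach the middle of its change? According to the calculation, C4-N9 reaches half of its change at 54% of the stretch of the path in which the bonds change.

Where is the top of the path? By the calculation, the transition state lies at 59% of that stretch, and judged by how far the bond changes have come, the transition state is central.

How high is that top? The calculation gives a barrier of 58.6 kcal/mol in electronic energy above the minimum at the reactant end of the path at B3LYP-D3(BJ)/def2-SVP in the gas phase. On the same geometries the second method gives a barrier of 60.6 kcal/mol in electronic energy above the minimum at the reactant end of the path at ωB97M-V/def2-TZVP//B3LYP-D3(BJ)/def2-SVP in the gas phase.

What remains is the product side, where the same pair of atoms, C4 and N9, is again the thing to look at. There the calculation gives that at 95% of the stretch of the path in which the bonds change the electronic energy at B3LYP-D3(BJ)/def2-SVP in the gas phase is 37.2 kcal/mol above the minimum at the reactant end of the path, with C4-N9 at 1.74 Å (bond order 0.91).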